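How high is the barrier in `c1ccc([C:1]#[N+:2][S-:9])cc1.C1CC([CH:8]=[CH2:4])C1>>c1ccc([C:1]2=[N:2][S:9][C@@H:8](C3CCC3)[CH2:4]2)cc1`, and what does its transition state look like?

The forecaster pictured a linear dipole meeting a plain terminal alkene the moment the structures came into view. The step drawn here, read from left to right, is a 1,3-dipolar cycloaddition of a nitrile sulfide to an alkene. Partner A is `[S-:9][N+:2]#[C:1]c1ccccc1`, which bears C1, N2 and S9, and partner B is `[CH2:4]=[CH:8]C1CCC1`, which bears C4 and C8.

Look at the left side of the drawing to begin with. In partner A the phenyl ring hangs on C1, N2 stands in the middle of the chain, and S9 sits at its other end. N2 carries a formal plus charge and S9 a formal minus charge. In partner B, C4 is the methylene end of the double bond, and C8 carries the cyclobutane ring. Now the right side. The product holds a five-membered ring. Two bonds form, C1-C4 and S9-C8. C1-N2 is drawn triple on the left and double on the right, and C4-C8 is drawn double on the left and single on the right.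

Here is how the reasoning went from there. The forecaster reasoned that the filled orbital of the alkene should have its larger lobe on C4. It reasoned that the empty orbital of the dipole should sit mainly on C1. The forecaster concluded that the contact between C1 and C4 should be the main interaction. The sulfur end was expected to interact weakly. The forecaster argued that a partly formed bond to so large an atom should be long. For the height, the forecaster thought the small frontier gaps of the dipole should keep the electronic barrier down. It reasoned that bringing two molecules together should then cost entropy and push the free-energy barrier up. The forecaster judged the closure to be strongly exothermic, with two sigma bonds gained for one pi bond and a weak dipole. It concluded that the transition state should lie early along the path.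

Now we can turn to the calculation. What follows is free energy (low modes after Grimme, 1 atm) at ωB97M-V/def2-TZVP on geometries from B3LYP-D3(BJ)/def2-SVP in the gas phase, with each barrier counted from the separated molecules, wherever nothing else is named. Along the reaction coordinate, the path has a single stage. We can start with the height of its saddle point. The opening figure to look at is a barrier of 3.3 kcal/mol in electronic energy above the separated molecules at B3LYP-D3(BJ)/def2-SVP in the gas phase. The figure you asked about is a barrier of 22.1 kcal/mol in free energy (low modes after Grimme, 1 atm) above the separated molecules at ωB97M-V/def2-TZVP//B3LYP-D3(BJ)/def2-SVP in the gas phase. The blind forecast of 21.0 kcal/mol for the barrier in free energy (low modes after Grimme, 1 atm) above the separated molecules at ωB97M-V/def2-TZVP//B3LYP-D3(BJ)/def2-SVP in the gas phase lies 1.1 kcal/mol under the calculated value and counts as a hit. Over the whole step, the calculation reports a -35.8 kcal/mol reaction energy in free energy (low modes after Grimme, 1 atm) between the separate, relaxed molecules of the two sides at ωB97M-V/def2-TZVP//B3LYP-D3(BJ)/def2-SVP in the gas phase.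

With the heights in hand, look at the geometry of the saddle point, one forming bond at a time. The path ends with C1-C4 at 1.52 Å at the product end of the path and passes through its saddle point with C1-C4 at 2.26 Å at the transition state. The forecast of 2.20 Å for C1-C4 is 0.06 Å shorter than the calculated value and counts as a hit. On the sulfur side, the finished ring has S9-C8 at 1.86 Å at the product end of the path, and the saddle point has S9-C8 at 2.82 Å at the transition state. The forecast of 2.55 Å for S9-C8 is 0.27 Å shorter than the calculated value.

Next come the frontier orbitals of the separated partners, which you can hold beside the drawing. Partner A has the HOMO of partner A at -5.7 eV at B3LYP-D3(BJ)/def2-SVP and the LUMO of partner A at -1.9 eV at B3LYP-D3(BJ)/def2-SVP. Partner B has the HOMO of partner B at -6.9 eV at B3LYP-D3(BJ)/def2-SVP and the LUMO of partner B at 0.2 eV at B3LYP-D3(BJ)/def2-SVP. The gap from the HOMO of partner A to the LUMO of partner B at B3LYP-D3(BJ)/def2-SVP, 6.0 eV, is larger than the gap from the HOMO of partner B to the LUMO of partner A at B3LYP-D3(BJ)/def2-SVP, 5.0 eV.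

Then ask what each partner pays to reach the geometry of the saddle point. The electronic distortion energy of partner B at B3LYP-D3(BJ)/def2-SVP in the gas phase, 4.4 kcal/mol, is smaller than that of partner A, 13.7 kcal/mol. Once the two distorted partners meet, the calculation has an electronic interaction energy of -14.9 kcal/mol between the two distorted partners at the transition state at B3LYP-D3(BJ)/def2-SVP in the gas phase.

That leaves the look of the saddle point, read from the bonds themselves. Here by bond order is meant the Wiberg bond order in the IAO basis, by charge the IAO charge, at B3LYP-D3(BJ)/def2-SVP. The two forming bonds show a bond order of 0.28 for C1-C4 at the transition state and a bond order of 0.22 for S9-C8. The two drawn multiple bonds show a bond order of 2.12 for C1-N2 and a bond order of 1.66 for C4-C8. C1-C4 has covered 28% of the way to its product bond order, and S9-C8 has covered 23% of the way to its product bond order. On average the two forming bonds stand at 25% of their change in bond order, alongside a synchronicity of 0.90 at the transition state. The blind forecast that the transition state would be early holds: the saddle point is early.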